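Picture what the forecaster had on the desk: two drawn molecules, the product, the list of atoms that change partners, and the question of how high the barrier is. What was missing? Every number, every geometry of the calculation. So let us begin where it began, with the drawings, and you should have the labelled reaction before you: `N#CC[N:9]=[N+:6]=[N-:1].C[C:7]1=[CH:3]C1>>C[C@:7]12C[C@H:3]1[N:9](CC#N)[N:6]=[N:1]2`.

Who are the two players? Partner A is `N#CC[N:9]=[N+:6]=[N-:1]`, which bears N1, N6 and N9, and partner B is `C[C:7]1=[CH:3]C1`, which bears C3 and C7. Partner A carries a chain of three nitrogen atoms, with a cyanomethyl group on N9. Partner B is a three-membered carbon ring with one double bond, and its methyl group stands on C7. Two new bonds are drawn in the product: N9-C3 forms and N1-C7 forms, so a five-membered ring is fused onto the small carbon ring.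

Now the reasoning. The forecaster reasoned that the small unsaturated ring would be eager to react, since its two carbons would gain by going toward tetrahedral geometry. It therefore expected a barrier under that of an ordinary alkene with the same kind of partner. The forecaster thought that the cyanomethyl group would make N1 somewhat keener to accept electrons, which it judged to be a small help. Much heat was expected to be set free, since two single bonds would replace two pi bonds. From that the forecaster concluded that the saddle point should come early, with both forming bonds still long. The methyl group on C7 was expected to get in the way of N1, so that N1-C7 should be the longer of the two forming bonds. The forecaster argued that the same methyl group would also draw N1 toward C7 electronically, so that the difference should stay limited, but that premise is probably mistaken, since a methyl group on C7 tends to make C3 the more nucleophilic carbon.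

What does the optimised saddle point look like? Its reacting atoms close a ring of five, and the geometry has N9-C3 at 2.28 Å at the transition state. On this bond, the forecast of 2.20 Å for N9-C3 is 0.08 Å shorter than the calculated value and counts as a hit. The other new bond appears as N1-C7 at 2.26 Å. The forecast of 2.35 Å for N1-C7 is 0.09 Å longer than the calculated value and counts as a hit.

How far have the bonds come by then? A word on the yardstick: the bond orders are of Wiberg's kind, in the IAO basis and the charges are IAO charges, at B3LYP-D3(BJ)/def2-SVP. By that yardstick N9-C3 has covered 24% of the way to its product bond order at the transition state, and N1-C7 has covered 24% of the way to its product bond order. Regarding the place of the saddle point on the path, the blind forecast that the transition state would be early holds: the saddle point is early.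

You will ask at last how high the climb is. The convention comes before the number: barriers are counted from the separated molecules; unless something else is named they are given in enthalpy, in the gas phase, at ωB97M-V/def2-TZVP//B3LYP-D3(BJ)/def2-SVP. Where does the cost arise? In the calculation the 15.2 kcal/mol of electronic energy to distort partner A, the 6.1 kcal/mol of electronic energy to distort partner B and the electronic interaction energy of -12.1 kcal/mol between them add up to the barrier of 9.2 kcal/mol in electronic energy above the separated molecules at B3LYP-D3(BJ)/def2-SVP in the gas phase. The heat of the whole step comes out as a reaction energy of -54.2 kcal/mol in enthalpy between the separate, relaxed molecules of the two sides at ωB97M-V/def2-TZVP//B3LYP-D3(BJ)/def2-SVP in the gas phase. For the climb itself the calculation finds a 15.0 kcal/mol barrier in enthalpy above the separated molecules at ωB97M-V/def2-TZVP//B3LYP-D3(BJ)/def2-SVP in the gas phase. As to that height, the blind forecast of 10.0 kcal/mol for the barrier in enthalpy above the separated molecules at ωB97M-V/def2-TZVP//B3LYP-D3(BJ)/def2-SVP in the gas phase lies 5.0 kcal/mol under the calculated value.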